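`Cl/[CH:5]=[CH:9]/[CH:2]=[CH2:7].C[N:4]=[O:6]`

The forecaster thought at once of a ring closure in a single event, and it reasoned from there about which end of the four-carbon chain would commit itself to the nitrogen-oxygen unit. Let us put the drawing on the board so that we share the labels. The chain runs C7, C2, C9, C5, with chlorine standing on C5 and two hydrogens on C7. The other molecule is a methyl group on N4, which is doubly bonded to O6. In the drawn product C7-N4 forms and C5-O6 forms, and we get a six-membered ring that holds both heteroatoms side by side. For the names we use from here on, partner A is `[CH2:7]=[CH:2]/[CH:9]=[CH:5]/Cl`, which bears C2, C5, C7 and C9, and partner B is `C[N:4]=[O:6]`, which bears N4 and O6.

Now the reasoning from the structures alone. The forecaster reasoned that the nitrogen-oxygen unit would act as the acceptor and that the chain would supply the electrons. It thought that nitrogen would be the better accepting end, and it judged the unsubstituted carbon C7 to be the more nucleophilic and more accessible end of the chain. The bond at C7 was therefore expected to be considerably further along at the saddle point than the bond at C5. The forecaster argued that the chlorine on C5 would encumber that carbon and would pull electron density away from it, so the bond to oxygen should be kept back further still. On the position of the saddle point, the forecaster reasoned that trading pi bonds for two sigma bonds should release a good deal of energy, so the bond orders should still look like those of the starting molecules. For the height of the climb, the forecaster thought that a nitroso compound lacking an acyl group would give a moderate value, and it expected the chlorine and the contact with the methyl group to add something on top.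

We turn to the optimised saddle point, which is the endo one and has a single imaginary frequency of 360i cm-1. We begin at the nitrogen end, where the geometry shows a C7-N4 distance of 1.94 Å at the transition state. The forecast of 2.10 Å for C7-N4 was 0.16 Å too long. Moving across the ring of six reacting atoms to the chlorine-bearing carbon, we find a C5-O6 distance of 2.61 Å. For the oxygen end, the forecast of 2.45 Å for C5-O6 was 0.16 Å too short.

Lengths are one way of looking at it; we also want to know how much bonding is present. A word on definitions: the bond orders are of Wiberg's kind, in the IAO basis and the charges are IAO charges, at B3LYP-D3(BJ)/def2-SVP. On that scale the bond order of C7-N4 at the transition state, 0.44, is larger than that of C5-O6, 0.13. Set against the product, C7-N4 has covered 44% of the way to its product bond order at the transition state, whereas C5-O6 has covered 12% of the way to its product bond order. Averaging over the pair, the two forming bonds have made 28% of their change in bond order on average. As to where the saddle point sits along the path, the blind forecast that the transition state would be early holds: the transition state is early.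

What does the motion at the top consist of? In the normal mode, of the stretching of the two forming bonds in the imaginary mode, C7-N4 makes up 98%. Following the path onward to the ring, the path runs in two stages through a single transition state, with no minimum between them.

That leaves the energies, and we fix the convention beforehand: the level is ωB97X-D/def2-TZVP//B3LYP-D3(BJ)/def2-SVP in the gas phase and the energies are given in electronic energy, unless something else is named; a barrier is counted from the separated molecules. Closing the ring comes with a -33.3 kcal/mol reaction energy in electronic energy between the separate, relaxed molecules of the two sides at ωB97X-D/def2-TZVP//B3LYP-D3(BJ)/def2-SVP in the gas phase. How is the climb put together at the level of the geometry? There the 10.9 kcal/mol of electronic energy to distort partner A, the 2.0 kcal/mol of electronic energy to distort partner B and the electronic interaction energy of -9.3 kcal/mol between them add up to the barrier of 3.6 kcal/mol in electronic energy above the separated molecules at B3LYP-D3(BJ)/def2-SVP in the gas phase. The refined single point gives a barrier in electronic energy above the separated molecules at ωB97X-D/def2-TZVP//B3LYP-D3(BJ)/def2-SVP in the gas phase that comes to 12.5 kcal/mol. On this height, the blind forecast of 14.0 kcal/mol for the barrier in electronic energy above the separated molecules at ωB97X-D/def2-TZVP//B3LYP-D3(BJ)/def2-SVP in the gas phase was 1.5 kcal/mol too high, which counts as a hit.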